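Start with what hangs on the atoms that react. In `FC(F)[C:5]#[N+:7][S-:6]` the carbon C5 carries a difluoromethyl group and is triple-bonded to N7, which bears a formal positive charge. N7 in turn holds S6, which bears a formal negative charge. C5, N7 and S6 make a chain of three atoms, with C5 and S6 at its two ends. In `[N:4]#[C:1]c1ccc(OC(F)(F)F)cc1` the cyano group, C1 triple-bonded to N4, sits on a benzene ring, and a trifluoromethoxy group stands para to it on that ring. N4 is bonded to C1 alone.

The whole step as drawn is `FC(F)[C:5]#[N+:7][S-:6].FC(F)(F)Oc1ccc([C:1]#[N:4])cc1>>FC(F)[c:5]1[n:7][s:6][c:1](-c2ccc(OC(F)(F)F)cc2)[n:4]1`. As drawn, from left to right, this step is a 1,3-dipolar cycloaddition of a nitrile sulfide to a nitrile.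

The product, `FC(F)[c:5]1[n:7][s:6][c:1](-c2ccc(OC(F)(F)F)cc2)[n:4]1`, holds a five-membered ring with one sulfur, two nitrogens and two carbons. Two new bonds make that ring: C5-N4 and S6-C1. C5-N7 and N4-C1 are triple bonds as drawn in the two molecules, and both stand inside the ring in the product. The difluoromethyl group stays on C5 and the aryl ring stays on C1, with N7 between C5 and S6, and N4 between C5 and C1.

Two things are open for anyone planning to make this ring: where the transition state lies on the path, and how high it stands. Some housekeeping for the numbers: energies are given in electronic energy at B3LYP-D3(BJ)/def2-SVP in the gas phase, unless something else is named, and a barrier is counted from the complex of the two partners. Also, by bond order is meant the Wiberg bond order in the IAO basis.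

Along the path, the pairs to watch are C5 with N4 and S6 with C1, the atoms of the two new bonds. At 1% of the stretch of the path in which the bonds change the electronic energy at B3LYP-D3(BJ)/def2-SVP in the gas phase is 8.1 kcal/mol above the complex of the two partners, with C5-N4 at 2.39 Å (bond order 0.07), S6-C1 at 3.05 Å (0.06).

Where does the transition state lie? The transition state comes at 27% of the stretch of the path in which the bonds change. And how far have the two new bonds got there? The two forming bonds have made 21% of their change in bond order at the transition state, on average: by that measure (under 40% early, over 60% late) it is early; where it lies on the way, in per cent of the stretch, is another measure. How high does the path climb to reach it? The climb comes out as a barrier in electronic energy above the complex of the two partners at B3LYP-D3(BJ)/def2-SVP in the gas phase that comes to 12.8 kcal/mol. Set beside it is a barrier in electronic energy above the complex of the two partners at ωB97M-V/def2-TZVP//B3LYP-D3(BJ)/def2-SVP in the gas phase that comes to 14.9 kcal/mol. Along the path the bonds change in one stage.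

Now look again at C5 with N4 and S6 with C1, the atoms of the ring bonds. At 99% of the stretch of the path in which the bonds change the electronic energy at B3LYP-D3(BJ)/def2-SVP in the gas phase is 37.7 kcal/mol below the complex of the two partners, with C5-N4 at 1.38 Å (bond order 1.22), S6-C1 at 1.88 Å (1.06). The point at 99% of that stretch is not the path's end: its energy stands 10.5 kcal/mol above the minimum at the product end of the path. The step as a whole has a reaction energy of -48.2 kcal/mol in electronic energy between the minima at the two ends of the path at B3LYP-D3(BJ)/def2-SVP in the gas phase.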